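`OC1([CH2:7][C:9]#[N:3])CC1`

Which bonds have to be made and broken among the labelled atoms C7, C9 and N3 in `OC1([CH2:7][C:9]#[N:3])CC1>>OC1([CH2:7][N+:3]#[C-:9])CC1`?

This step is classed by the bonds that change in it: a carbon-nitrogen bond forms and a carbon-carbon bond breaks; the other members are steps that start from one molecule, taken from two public data sets and computed anew, that share this pattern. The class takes in which changing bonds share an atom and leaves out all else in a structure; in size the members go up to 10 non-hydrogen atoms.

What is the reactant? It is `N#CCC1(O)CC1`, a single molecule built on a three-membered carbon ring. One ring carbon carries two substituents, a hydroxyl group and a cyanomethyl group. The other two ring carbons are methylene groups.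

Which atoms of the side chain take part? C7 is the methylene carbon of the side chain, bonded to the substituted ring carbon, to two hydrogens and to C9. C9 is the nitrile carbon and N3 the terminal nitrogen, and a triple bond joins these two atoms. N3 has no other neighbour, and neither atom bears a formal charge.

What changes between these atoms? C7-N3 forms and C7-C9 breaks.

What is new in the product? `[C-:9]#[N+:3][CH2:7]C1(O)CC1` is an isocyanide. C7 now bears N3 in place of C9. N3 carries a formal positive charge and has two neighbours, C7 and C9. C9, bonded to N3 alone, bears a formal negative charge.

In this class one molecule passes through the saddle point; level, geometries and harmonic frequencies: B3LYP-D3(BJ)/def2-SVP, gas phase; both barriers count from the minimum at the reactant end of the path. Vibrations keep half a quantum each even at absolute zero: the zero-point energy; its change on the way to the saddle point goes into the barrier. With zero-point energy the barrier of this step reads 58.7 kcal/mol, in electronic energy 60.5 kcal/mol: they differ by the correction, -1.8 kcal/mol. Over 250 counted steps of the class: a median correction of -2.1 kcal/mol, -3.1 kcal/mol to -1.7 kcal/mol for four in five; this step's correction lies inside that range. An estimate for a further step of the class: its electronic barrier with 2.1 kcal/mol taken off, give or take 1.0 kcal/mol; at least four counted steps in five bear that out. On this step the rule predicts 58.4 kcal/mol, the calculation finds 58.7 kcal/mol, 0.3 kcal/mol away, inside the margin.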